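Let us start, as always, with what is drawn. The reactant is `C=C(O)[N+:1](C)([O-:7])[CH3:4]`. You see a nitrogen, N1, with a formal positive charge and four neighbours: the oxide oxygen O7, which bears the formal negative charge, two methyl groups, and the carbon of an alkene. That alkene carbon also holds a hydroxyl group, and its partner is a terminal methylene end. One of the two methyl carbons is labelled C4, and that is the carbon to keep your eye on.

Now the product, `C=C(O)[N:1](C)[O:7][CH3:4]`. What is different? The formal charges are gone. N1 has three neighbours, and C4 sits on O7. The alkene, the hydroxyl group and the other methyl group are drawn just as they were. Two bonds make up the whole event: C4-N1 breaks, and C4-O7 forms. N1 and O7 are bonded to each other throughout, so the methyl group moves from one atom to its direct neighbour.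

That leaves you with questions the drawing cannot answer. How high is the barrier for such a shift? Where on the path does the transition state lie? Do the two bonds change in one stage or in several? And how do C4-N1 and C4-O7 stand at the two ends of the stretch in which they change?

Two conventions, so that every number has its meaning. For the bonds, the bond orders are of Wiberg's kind, in the IAO basis. For the energies, unless something else is named, an energy here is an electronic energy at B3LYP-D3(BJ)/def2-SVP in the gas phase, and a barrier is counted from the minimum at the reactant end of the path.

Walk the path from the reactant end, and look at the methyl carbon and its distances to N1 and O7. In the calculation, 1% into the stretch of the path in which the bonds change, the electronic energy at B3LYP-D3(BJ)/def2-SVP in the gas phase stands at 43.2 kcal/mol above the minimum at the reactant end of the path; C4-O7 is 2.01 Å long (bond order 0.07), C4-N1 is 1.66 Å long (0.84).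

Next you want the top of the profile. Where is it? The calculation finds that the transition state lies at 34% of the stretch of the path in which the bonds change. How is that position to be judged? Here, judged by how far the bond changes have come, the transition state is central. The climb to this point comes out as a 55.8 kcal/mol barrier in electronic energy above the minimum at the reactant end of the path at B3LYP-D3(BJ)/def2-SVP in the gas phase. A second level, applied to the same geometries, gives a 58.7 kcal/mol barrier in electronic energy above the minimum at the reactant end of the path at ωB97M-V/def2-TZVP//B3LYP-D3(BJ)/def2-SVP in the gas phase.

What about the course of the two bonds? On this question, along the path the bonds change in one stage. You can also ask of each bond where its midpoint falls. For the bond to nitrogen, C4-N1 reaches half of its change at 38% of the stretch of the path in which the bonds change. For the bond to oxygen, C4-O7 reaches half of its change at 44% of that stretch.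

Now go on toward the product end and look at the same three atoms once more: what holds C4 there, and where does the energy stand? By the computed path, 95% into the stretch of the path in which the bonds change, the electronic energy at B3LYP-D3(BJ)/def2-SVP in the gas phase stands at 19.3 kcal/mol above the minimum at the reactant end of the path; C4-O7 is 1.63 Å long (bond order 0.90), C4-N1 is 1.99 Å long (0.05).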